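`[H]/N=[C:7](\C)[N+:3](=[CH2:1])/[CH:4]=[CH:2]\[CH2-:5]`

Notes to self, reading the drawing: C7 bears a methyl group and a doubly bonded nitrogen that carries one hydrogen, and its remaining bond goes to N3, which holds the formal positive charge and the methylene end C1, while C5 is a terminal methylene carbon with the formal negative charge, tied to N3 through the two-carbon link of C2 and C4: `[H]/N=[C:7](\C)[N+:3](=[CH2:1])/[CH:4]=[CH:2]\[CH2-:5]>>[H]/N=[C:7](\C)[CH2:5]/[CH:2]=[CH:4]\[N:3]=[CH2:1]`. A carbon-carbon bond forms and a carbon-nitrogen bond breaks: this step and the other members of its class, steps that start from one molecule, taken from a public data set and computed anew, share this pattern of bonds. In the steps of one class the same bonds change and the same ones share an atom; the members have at most 10 non-hydrogen atoms.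

The reactant is one open-chain molecule with two opposite formal charges on it. Bonded in sequence, C7, N3, C4, C2 and C5 make up the stretch that reacts, with C7 and C5 at its two ends. C5-C7 is the new bond, and C7-N3 is lost. The piece that changes partner is C7 with its methyl group and its imine nitrogen: it parts from N3 and is attached at C5. The product is a neutral open-chain molecule. In it C5 is an uncharged methylene group bonded to C7 and C2, N3 is an uncharged imine nitrogen with C1 and C4 as its two neighbours, and C7 now bears C5.

Both barriers count from the minimum at the reactant end of the path, at B3LYP-D3(BJ)/def2-SVP in the gas phase, with geometries and harmonic frequencies of that level; in this class one molecule passes through the saddle point. To the electronic barrier is added the change in zero-point energy, the energy that a molecule's vibrations keep even at absolute zero. With zero-point energy the barrier of this step reads 15.6 kcal/mol, in electronic energy 15.9 kcal/mol: they differ by the correction, -0.3 kcal/mol. 135 steps counted for the class: a median correction of -1.7 kcal/mol, four in five between -2.8 kcal/mol and -1.0 kcal/mol; this step's correction lies over that range. A margin of 1.1 kcal/mol around the electronic barrier less 1.7 kcal/mol took in at least four in five of these steps: keep it for a further step. The rule's answer for this step is 14.2 kcal/mol, the calculated barrier 15.6 kcal/mol; they part by 1.4 kcal/mol: outside the margin.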